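The forecaster pictured `C(CNC(Nc1cc[n:5]c2c1ncn2C)=O)N1CCC(CC1)(O)Cc1ccccc1.[CH3:9][Br:2]>>c1cc(NC(NCCN2CCC(O)(CC2)Cc2ccccc2)=O)c2ncn(C)c2[n+:5]1[CH3:9].[Br-:2]` as an attack from the back: the lone pair of N5 should reach C9 and push bromide out.

The change drawn is a displacement of halide from an alkyl halide by the ring nitrogen of a pyridine-type heteroarene.

Read plainly, the drawing changes only two bonds: N5-C9 forms and C9-Br2 breaks. The urea, the piperidine ring, the hydroxyl group and the benzyl group stand unchanged on both sides. N5 sits in the six-membered ring and is bonded to two ring carbons, one of them the fusion carbon shared with the five-membered ring. In the product N5 carries the methyl group and a formal positive charge, and the bromine is bromide. Both reactants are neutral, so the products are a cation and an anion.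

The forecaster reasoned that only the pull between bromide and the cation would help the charges growing at the transition state. The forecaster argued that the urea nitrogen para to N5 would push electron density toward N5. It thought the fused imidazole ring would do the same. The forecaster expected N5 to be a better nucleophile than plain pyridine, and it expected a well-spread cation to ease the barrier. The forecaster reasoned that the N-methyl group on the imidazole ring would get in the way of the incoming methyl group and would partly cancel that gain. For the transition state it expected the carbon-bromine bond to be strongly stretched and N5-C9 to be fairly short. The forecaster guessed one number for the barrier and one for each of the two lengths.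

How high is the step? The measure is gas-phase free energy (298 K and 1 atm, Grimme's treatment of low modes), from the partners' complex, if nothing else is said. OrbMol v2 (a neural network potential) yielded both geometries and energies. The calculation gives this step a 37.7 kcal/mol barrier. The blind guess of 23.0 kcal/mol for the barrier lies 14.7 kcal/mol under the calculated value. One starting conformer lies behind the barrier.

Now to the two changing bonds. GFN2-xTB gave charges and Wiberg bond orders. The saddle point shows an N5-C9 bond order of 0.39 at the transition state and a C9-Br2 bond order of 0.55.

For the forming bond, the computed structure shows N5-C9 of length 1.47 Å in the path's last minimum. Beside that stands N5-C9 at 1.93 Å in the transition state. The forecast of 2.03 Å for N5-C9 is 0.10 Å longer than the calculated value.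

On the breaking bond, the computation gives a C9-Br2 separation of 1.95 Å in the path's first minimum. Next comes C9-Br2 at 2.48 Å at the saddle point. The forecast of 2.50 Å for C9-Br2 is 0.02 Å longer than the calculated value. The potential stands in for ωB97M-V in def2-TZVPD.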